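The ring to keep your eye on has five atoms, three nitrogens from one partner and two carbons from the other, and the 3-furyl member draws it plainly: `CC[N:9]=[N+:5]=[N-:7].c1cc([C:6]#[CH:8])co1>>CC[n:9]1[n:5][n:7][c:6](-c2ccoc2)[cH:8]1`. N9 carries the ethyl group, and N5 stands in the middle of the chain of three nitrogens. C8 is the end of the triple bond that bears hydrogen, and C6 is the end that bears the varied group. Two bonds form, N9-C8 and N7-C6, and the five atoms close into the ring of the product. There the ethyl group stays on N9, C8 keeps its hydrogen, and the old triple bond between C8 and C6 is a ring bond.

All twelve members share the ethyl partner, `CCN=[N+]=[N-]`, and differ in what hangs on C6. That group is bonded directly to one of the two carbons that take a new bond. Six members carry a benzene ring: 4-chlorophenyl, 3-chlorophenyl, 3-fluorophenyl, 3,5-difluorophenyl, 3-cyanophenyl and 2-fluorophenyl. Of these, 2-fluorophenyl alone has its substituent on the ring carbon next to the point of attachment. The 4-pyridyl member also has a six-membered ring, with a nitrogen opposite that point. Three members carry an aromatic five-membered ring with oxygen in it: 3-furyl, 2-furyl and oxazol-2-yl, which also holds a nitrogen. In 2-furyl and oxazol-2-yl the ring oxygen is bonded to the attached carbon. The remaining two have a saturated carbon on C6: isobutyl, an open chain joined through a methylene carbon, and 1,3-dioxolan-2-yl, whose attached carbon bears two oxygens.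

Does sorting the groups this way sort the barriers? And what else changes from member to member?

For the numbers, unless something else is named, barriers are counted from the complex of the two partners and given in electronic energy, in the gas phase, at ωB97M-V/def2-TZVP//B3LYP-D3(BJ)/def2-SVP. Start with a five-membered ring and a benzene ring: the barrier in electronic energy above the complex of the two partners at ωB97M-V/def2-TZVP//B3LYP-D3(BJ)/def2-SVP in the gas phase for the 3-furyl member, 23.5 kcal/mol, and that for the 4-chlorophenyl member, 23.8 kcal/mol, are about the same. The next pair is again one of each: the barrier in electronic energy above the complex of the two partners at ωB97M-V/def2-TZVP//B3LYP-D3(BJ)/def2-SVP in the gas phase for the oxazol-2-yl member, 22.3 kcal/mol, and that for the 3-cyanophenyl member, 22.8 kcal/mol, are about the same. Now a saturated group meets the benzene ring with fluorine beside the attachment point: the barrier in electronic energy above the complex of the two partners at ωB97M-V/def2-TZVP//B3LYP-D3(BJ)/def2-SVP in the gas phase for the 1,3-dioxolan-2-yl member, 22.6 kcal/mol, and that for the 2-fluorophenyl member, 23.5 kcal/mol, are about the same. A chlorine on a benzene ring meets the ring nitrogen of the pyridyl group: the barrier in electronic energy above the complex of the two partners at ωB97M-V/def2-TZVP//B3LYP-D3(BJ)/def2-SVP in the gas phase for the 3-chlorophenyl member, 23.6 kcal/mol, and that for the 4-pyridyl member, 22.9 kcal/mol, are about the same. Then come the other furyl group and the open chain: the barrier in electronic energy above the complex of the two partners at ωB97M-V/def2-TZVP//B3LYP-D3(BJ)/def2-SVP in the gas phase for the isobutyl member, 23.1 kcal/mol, is higher than that for the 2-furyl member, 21.9 kcal/mol. One fluorine and two fluorines on the benzene ring make the final pair: the barrier in electronic energy above the complex of the two partners at ωB97M-V/def2-TZVP//B3LYP-D3(BJ)/def2-SVP in the gas phase for the 3-fluorophenyl member, 23.6 kcal/mol, and that for the 3,5-difluorophenyl member, 23.0 kcal/mol, are about the same. Across all twelve members the calculation finds a range of 1.9 kcal/mol between the lowest and the highest value of the barrier in electronic energy above the complex of the two partners at ωB97M-V/def2-TZVP//B3LYP-D3(BJ)/def2-SVP in the gas phase in the series.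

How much energy does the ring closure release from start to finish? Among the five-membered rings there is a reaction energy for the oxazol-2-yl member of -75.2 kcal/mol in electronic energy between the minima at the two ends of the path at ωB97M-V/def2-TZVP//B3LYP-D3(BJ)/def2-SVP in the gas phase. Among the benzene rings there is a reaction energy for the 2-fluorophenyl member of -69.9 kcal/mol in electronic energy between the minima at the two ends of the path at ωB97M-V/def2-TZVP//B3LYP-D3(BJ)/def2-SVP in the gas phase. Among the saturated groups there is a reaction energy for the isobutyl member of -71.5 kcal/mol in electronic energy between the minima at the two ends of the path at ωB97M-V/def2-TZVP//B3LYP-D3(BJ)/def2-SVP in the gas phase.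

How far have the new bonds come at the saddle point? Here bond orders are Wiberg bond orders in the IAO basis, at B3LYP-D3(BJ)/def2-SVP. The transition state is early in all twelve members. On average the two forming bonds stand at 22% of their change in bond order at the transition state of the 2-fluorophenyl member. On average the two forming bonds stand at 21% of their change in bond order at the transition state of the 2-furyl member.

Now the distances between the atoms that are joining. With the fluorine beside the attachment point, N9-C8 at the transition state of the 2-fluorophenyl member, 2.08 Å, is shorter than N7-C6, 2.31 Å. For the oxazole ring, N7-C6 at the transition state of the oxazol-2-yl member, 2.31 Å, is longer than N9-C8, 2.11 Å. The two saturated groups come next: N9-C8 at the transition state of the isobutyl member, 2.17 Å, is shorter than N7-C6, 2.21 Å, and N9-C8 at the transition state of the 1,3-dioxolan-2-yl member, 2.18 Å, and N7-C6, 2.20 Å, are about the same.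

How evenly do the two new bonds grow? The optimised structures carry a synchronicity of 0.84 at the transition state of the 2-fluorophenyl member, a synchronicity of 0.88 at the transition state of the oxazol-2-yl member and a synchronicity of 0.97 at the transition state of the 1,3-dioxolan-2-yl member. At the transition state of the 1,3-dioxolan-2-yl member, N9-C8 and N7-C6 are about equally far along.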